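The bond to be made in `CCC[C:9]#[N+:8][CH-:2]/[C:6](C)=[N:7]/C>>CCC[c:9]1[n:8][cH:2][c:6](C)[n:7]1C` is C9-N7, and among the bonds already present C9-N8, C6-N7 and C2-C6 change their drawn order. The step drawn here, read from left to right, is a ring closure of a C-imidoyl nitrile ylide to an imidazole.

On the reactant side stands one open-chain molecule, `CCC[C:9]#[N+:8][CH-:2]/[C:6](C)=[N:7]/C`, neutral overall and drawn with two formal charges, a positive one on N8 and a negative one on C2. The atoms that meet are C9, which carries the propyl group, and N7, which carries a methyl group. In this drawing C9-N8 is a triple bond and C6-N7 a double bond. On the product side stands again one molecule, the imidazole `CCC[c:9]1[n:8][cH:2][c:6](C)[n:7]1C`, drawn with no formal charges. Its ring has five members, three carbons and two nitrogens. New on this side is C9-N7, the bond that closes the ring. Written with localised double bonds, the ring has C9-N8 as a double bond. C6-N7 drops to a single bond, and C2-C6 rises to a double bond. No bond of the reactant is broken outright: the drawing changes the order of these bonds and removes both formal charges.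

In this class one molecule becomes another; the geometries, the harmonic frequencies and the energies all come from one level, B3LYP-D3(BJ)/def2-SVP in the gas phase; a reaction energy here is the product side's energy less the reactant side's, taken between the reactant and the product, each at its lowest located minimum. The correction of this step is +3.0 kcal/mol: its reaction energy is -59.1 kcal/mol in electronic energy and -56.1 kcal/mol with zero-point energy. With the count of molecules unchanged no vibration is won from free motion or lost to it; each vibration holds zero-point energy even at absolute zero, and the correction comes from how stiff the vibrations are on either side. Over all 14,077 computed steps in which one molecule becomes another, whatever their class, none larger than 26 non-hydrogen atoms, the median correction is 0.0 kcal/mol, four in five from -0.9 kcal/mol to +1.8 kcal/mol; for any such step of a class not counted here the electronic reaction energy stands as the estimate; margin 1.8 kcal/mol. Set apart as this class, 43 counted steps show a median correction of +3.0 kcal/mol, with +2.7 kcal/mol to +3.3 kcal/mol for four in five; the step told here stands inside that range. The finer rule puts the reaction energy with zero-point energy of a further step of the class at its electronic reaction energy plus 3.0 kcal/mol, margin 0.3 kcal/mol, as far as that range reaches from the median; both margins are on the correction between the two kinds of energy, neither on the level's own error. Here the rule by the count of molecules leaves -59.1 kcal/mol as it stands, and the calculation gives -56.1 kcal/mol: a gap of 3.0 kcal/mol, outside that rule's margin of 1.8 kcal/mol. The class's rule on this step: -59.1 kcal/mol plus 3.0 kcal/mol gives -56.1 kcal/mol, which is the computed value to the tenth; here the class's rule comes nearer. For steps of this kind the more reliable ωB97M-V/def2-TZVP puts the electronic reaction energy about 7 kcal/mol lower than B3LYP-D3(BJ)/def2-SVP does, which would make it about -66 kcal/mol for this step.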